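`C[S@:7](=[O:2])[S:5][CH2:8]C#N`

A methyl group sits on S7 and a cyano group on C8 in the step `C[S@:7](=[O:2])[S:5][CH2:8]C#N>>C[S:7][OH:2].N#C[CH:8]=[S:5]`. The step drawn here, read from left to right, is a syn elimination of a thiosulfinate over five centres, giving a thiocarbonyl compound and a sulfenic acid. In the reactant `C[S@:7](=[O:2])[S:5][CH2:8]C#N`, S5 links S7 to C8. S7 is a stereocentre that carries the methyl group and a double bond to O2, and C8 carries the cyano group and two hydrogens, one of them H8. H8 passes from C8 to O2: the H8-C8 bond breaks and the H8-O2 bond forms. The S5-S7 bond breaks, which parts the reactant into two molecules. In the sulfenic acid `C[S:7][OH:2]`, S7-O2 drops to a single bond and O2 carries the former H8. In the thiocarbonyl compound `N#C[CH:8]=[S:5]`, C8-S5 rises to a double bond and C8 bears one hydrogen. At the saddle point, H8, O2, S7, S5 and C8 form a ring of five atoms. Barriers are heights above the reactant at its lowest located minimum; no structure was relaxed in a solvent model: each such model acts on the gas-phase geometries as they are; all barriers rest on electronic energies from B3LYP-D3(BJ)/def2-SVP. The barrier of this step is 12.9 kcal/mol in a conductor-like polarizable continuum model of acetonitrile, 12.7 kcal/mol in the SMD (solvation model based on density) continuum model of acetonitrile, a shift of -0.2 kcal/mol with the change of model. In the class as counted, 89 steps, the shift of the barrier has -0.5 kcal/mol as its median and -0.7 kcal/mol to -0.3 kcal/mol as the span of eight in ten; this step, itself counted, lies above that span. Should a further step of the class come up, take 0.5 kcal/mol off its barrier in the conductor-like model of acetonitrile to estimate the one in the SMD model of acetonitrile, in most cases within 0.2 kcal/mol, the farthest that the span runs from its median; the margin speaks of the shift alone and leaves open whether either model is right. Taking this step as the case, 12.9 kcal/mol less 0.5 kcal/mol is 12.4 kcal/mol, while the SMD model of acetonitrile gives 12.7 kcal/mol, a distance of 0.3 kcal/mol, outside the margin; the barrier in the conductor-like model of acetonitrile, left as it is, lies 0.2 kcal/mol from the value computed in the SMD model of acetonitrile: nearer than the rule's estimate.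

How often such an estimate holds was counted on some computed cases of the class; for further cases it may hold less often.

A basis as small as def2-SVP describes oxidised sulfur poorly. On the same geometries the more reliable ωB97M-V/def2-TZVP puts this step's gas-phase barrier 9.2 kcal/mol higher than B3LYP-D3(BJ)/def2-SVP does.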